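In the step `C[C@H:4]1[CH:1]=[C:2](c2cccc(C#N)c2)[CH2:6][C:3]1=[O:9]>>C/[CH:4]=[CH:1]\[C:2](c1cccc(C#N)c1)=[CH2:6].[C-:3]#[O+:9]`, what becomes of the bonds C4-C3 and C6-C3, and what stands at the atoms that carry them?

As drawn, from left to right, this step is a cheletropic loss of carbon monoxide from a cyclic ketone to a diene.

C4-C3 and C6-C3 break, and no bond forms between atoms that are unbonded in the reactant. The reactant `C[C@H:4]1[CH:1]=[C:2](c2cccc(C#N)c2)[CH2:6][C:3]1=[O:9]` is a five-membered cyclic ketone whose ring runs through C3, C4, C1, C2 and C6. C3 is the carbonyl carbon, double-bonded to O9 and joined to C4 and C6. C4 carries a methyl group and a hydrogen and is a stereocentre. C6 is a methylene group joined to C2. C1 carries a hydrogen and is double-bonded to C2, and C2 carries a phenyl ring with a cyano group in the meta position. With its two ring bonds broken, C3 stays bonded to O9 alone, and this pair is the carbon monoxide `[C-:3]#[O+:9]`, drawn with a negative formal charge on C3 and a positive one on O9. C3-O9 rises to a triple bond. The other four ring carbons make up the open-chain diene `[CH2:6]=[C:2](/[CH:1]=[CH:4]\C)c1cccc(C#N)c1`. C4-C1 rises to a double bond, C2-C6 rises to a double bond, and C1-C2 drops to a single bond. In the diene, C6 is a terminal methylene group, and the methyl group on C4 is drawn cis to C2 across C4-C1.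

Every barrier is taken from the reactant at its lowest located minimum; the barriers told here are electronic energies, all at B3LYP-D3(BJ)/def2-SVP; a solvent model enters by single points alone, on the geometries optimised in the gas phase. In the gas phase this step's barrier is 57.5 kcal/mol; in a conductor-like polarizable continuum model of toluene it is 58.9 kcal/mol: a change of +1.4 kcal/mol. With 453 steps of this class counted, the shift of the barrier has +1.1 kcal/mol as its median and +0.6 kcal/mol to +1.4 kcal/mol as the span of eight in ten; this step belongs to those counted and lies at the upper edge of that span. If a further step of this class is in question, the barrier in the gas phase plus 1.1 kcal/mol serves as the estimate of the one in the conductor-like model of toluene; the margin on that is 0.5 kcal/mol (so far does the span reach from its median); such a margin leaves the continuum model's own error aside. Carried out on this step, the rule gives 57.5 kcal/mol plus 1.1 kcal/mol, that is 58.6 kcal/mol; the barrier computed in the conductor-like model of toluene is 58.9 kcal/mol, a distance of 0.3 kcal/mol, inside the margin; without the 1.1 kcal/mol of the rule the gap is 1.4 kcal/mol.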